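Start with what the drawing shows you: `CC(C)(C(F)F)[c:1]1[n:5][s:6][c:3](=O)[o:2]1>>CC(C)(C(F)F)[C:1]#[N+:5][S-:6].O=[C:3]=[O:2]`. On C1 sits a quaternary carbon that carries two methyl groups and a difluoromethyl group. C1 is bonded to N5 and O2 in the ring. Next to O2 stands C3, which carries the carbonyl oxygen and is bonded to S6, and S6 links C3 to N5. The ring has five members. As drawn, from left to right, this step is a loss of carbon dioxide from a 1,3,4-oxathiazol-2-one to a nitrile sulfide.

Which bonds must go? C1-O2 and S6-C3 break, and C3 and O2 end up in the carbon dioxide. What would you say with only this drawing in hand? Here is how a forecaster reasoned. The forecaster reasoned that with nothing migrating the path should run in one stage, through a single transition state with no intermediate. The forecaster judged S6-C3 the weaker of the two breaking bonds. The forecaster expected the ring to open at the sulfur end, with S6-C3 changing before C1-O2. C1-O2 should resist until the carbon dioxide fragment had largely left. The forecaster reasoned that the products would lie above the reactant, and that the transition state should resemble them and stand late on the path. The forecaster inferred a barrier height from the heating that it thought such a fragmentation would need.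

Now follow the path itself. Barriers are counted from the minimum at the reactant end of the path; unless something else is named they are given in electronic energy, in the gas phase, at B3LYP-D3(BJ)/def2-SVP. Throughout, by bond order is meant the Wiberg bond order in the IAO basis.

Keep your eye on C1-O2 and S6-C3: 2% into the stretch of the path in which the bonds change, the electronic energy at B3LYP-D3(BJ)/def2-SVP in the gas phase stands at 5.5 kcal/mol above the minimum at the reactant end of the path; C1-O2 is 1.46 Å long (bond order 0.95), S6-C3 is 1.84 Å long (0.98). Where does the transition state lie? The transition state lies at 48% of the stretch of the path in which the bonds change. How high does it stand? The calculation finds a barrier in electronic energy above the minimum at the reactant end of the path at ωB97M-V/def2-TZVP//B3LYP-D3(BJ)/def2-SVP in the gas phase that comes to 39.6 kcal/mol. Beside that stands a barrier in electronic energy above the minimum at the reactant end of the path at B3LYP-D3(BJ)/def2-SVP in the gas phase that comes to 32.8 kcal/mol. The blind forecast of 33.0 kcal/mol for the barrier in electronic energy above the minimum at the reactant end of the path at B3LYP-D3(BJ)/def2-SVP in the gas phase lies 0.2 kcal/mol over the calculated value and counts as a hit.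

Return to C1-O2 and S6-C3 once more: 49% into the stretch of the path in which the bonds change, the electronic energy at B3LYP-D3(BJ)/def2-SVP in the gas phase stands at 32.8 kcal/mol above the minimum at the reactant end of the path; C1-O2 is 2.08 Å long (bond order 0.24), S6-C3 is 2.19 Å long (0.52). At 49% of that stretch the path is not yet at its end: the energy there lies 22.6 kcal/mol above the minimum at the product end of the path. The step comes with a reaction energy of 10.2 kcal/mol in electronic energy between the minima at the two ends of the path at B3LYP-D3(BJ)/def2-SVP in the gas phase.

Do C1-O2 and S6-C3 change together or one after the other? The blind forecast that S6-C3 would change before C1-O2 along the path does not hold: along the path C1-O2 changes before S6-C3. Bond by bond, C1-O2 reaches half of its change at 30% of the stretch of the path in which the bonds change, while S6-C3 reaches half of its change at 49% of that stretch. C1-O2 is further along than S6-C3 at the transition state. How far along is the transition state? The blind forecast that the transition state would be late holds: the two breaking bonds have made 62% of their change in bond order at the transition state, on average: by that measure (under 40% early, over 60% late) it is late; where it lies on the way, in per cent of the stretch, is another measure. As for the shape of the path as a whole, the blind forecast that the path would run in one stage holds: along the path the bonds change in one stage.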